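`[CH2:7]=[NH+:4][CH2-:2].C[C:5](CC#N)=[CH2:6]`

What does one group on C5 do to the barrier of a ring closure in which C5 itself gains a bond? The reaction is `[CH2:7]=[NH+:4][CH2-:2].C[C:5](CC#N)=[CH2:6]>>C[C@@:5]1(CC#N)[CH2:2][NH:4][CH2:7][CH2:6]1`. The partner `[CH2:7]=[NH+:4][CH2-:2]` has a formal positive charge on N4 and a formal negative charge on C2, with C7 doubly bonded to N4. The alkene `C[C:5](CC#N)=[CH2:6]` has a double bond between C5 and C6. Two bonds form, C7-C6 and C2-C5, and a ring of five atoms closes through N4. C7-N4 drops to a single bond; C6-C5 drops to a single bond as well. The second member, `[CH2:6]=[C:5](C)CCC`, carries a propyl group in place of the cyanomethyl group, and the partner `C=[NH+][CH2-]` stays unchanged. The varied group stands directly on C5, an atom that gains a bond, whereas C6, the other carbon of the alkene, is a bare methylene end. Three questions are open. How high is the barrier in each member? What do the two new bonds look like at each transition state? Where does each step end?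

What follows is electronic energy at ωB97M-V/def2-TZVP on geometries from B3LYP-D3(BJ)/def2-SVP in the gas phase, with each barrier counted from the separated molecules, wherever nothing else is named. Going from the cyanomethyl member to the propyl member raises the barrier in electronic energy above the separated molecules at ωB97M-V/def2-TZVP//B3LYP-D3(BJ)/def2-SVP in the gas phase by 5.9 kcal/mol, from -2.8 kcal/mol to 3.1 kcal/mol.

In each member the reacting atoms form a ring of five atoms at the transition state, and the shape is exo. The bond orders are of Wiberg's kind, in the IAO basis, at B3LYP-D3(BJ)/def2-SVP. The varied group stands on C5, and the bond to ask about is C2-C5, then C7-C6 at the methylene end. Has C2-C5, the new bond at the substituted carbon, come further than C7-C6? At the transition state of the cyanomethyl member, C7-C6 and C2-C5 are about equally far along, and C7-C6 and C2-C5 are about equally far along at the transition state of the propyl member. Where on the path do these saddle points stand? The transition state is early in both members. Set side by side, the two members are about the same in the mean share of their change in bond order that the two forming bonds have made, the share of its change in bond order that C7-C6 has made, the share of its change in bond order that C2-C5 has made and the synchronicity, all at the transition state.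

The step ends at the products `C[C@:5]1(CC#N)[CH2:6][CH2:7][NH:4][CH2:2]1` and `CCC[C@:5]1(C)[CH2:6][CH2:7][NH:4][CH2:2]1`, each a neutral ring with an N-H bond at N4. For these two end points, the reaction energy in electronic energy between the separate, relaxed molecules of the two sides at ωB97M-V/def2-TZVP//B3LYP-D3(BJ)/def2-SVP in the gas phase for the propyl member, -70.6 kcal/mol, is higher than that for the cyanomethyl member, -73.4 kcal/mol. And the barriers from the method that supplied the geometries? The barrier in electronic energy above the separated molecules at B3LYP-D3(BJ)/def2-SVP in the gas phase for the propyl member, 0.8 kcal/mol, is higher than that for the cyanomethyl member, -5.7 kcal/mol.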